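Start with the groups on and next to the reacting atoms in `[CH:4]#[N+:5][NH-:2].C[C@H](C(F)(F)F)[CH:6]=[O:1]>>C[C@H](C(F)(F)F)[C@@H:6]1[NH:2][N:5]=[CH:4][O:1]1`. As drawn, from left to right, this step is a 1,3-dipolar cycloaddition of a nitrile imine to a carbonyl group. One molecule is a chain of three heavy atoms: C4 carries one hydrogen and a triple bond to N5, N5 carries the formal positive charge, and N2 carries the formal negative charge and one hydrogen. The other molecule is an aldehyde: C6 carries one hydrogen and a double bond to O1. Next to C6 stands a stereocentre, a carbon with one hydrogen, a methyl group and a trifluoromethyl group. Two bonds form: C4-O1 joins the carbon end of the chain to the carbonyl oxygen, and N2-C6 joins the nitrogen end of the chain to the carbonyl carbon. C4-N5 drops to a double bond, and O1-C6 drops to a single bond. The product has no formal charges on N5 and N2, and O1, C4, N5, N2 and C6 make up its five-membered ring. C6 is a new stereocentre in the product, bonded to O1, N2, one hydrogen and the side chain. Every barrier here is an electronic energy at B3LYP-D3(BJ)/def2-SVP; as its zero a barrier has the separated molecules; the structures are the gas-phase ones throughout, and a solvent model is laid on them in single-point calculations. For this step the calculation gives a barrier of 3.4 kcal/mol in the gas phase and of 4.3 kcal/mol in a conductor-like polarizable continuum model of toluene; the shift with the change of medium is +0.9 kcal/mol. Across the 54 steps counted in this class, a median shift of +1.6 kcal/mol is found, and a span of +1.0 kcal/mol to +2.1 kcal/mol for eight of ten; this step is one of the counted; it lies below that span. Should a further step of the class come up, the estimate of the barrier in the conductor-like model of toluene is the value in the gas phase plus 1.6 kcal/mol; that estimate has a margin of 0.6 kcal/mol, the span's greatest distance from the median; the margin is on the shift alone, not on how true the continuum model is. For the step at hand, 3.4 kcal/mol plus 1.6 kcal/mol gives 5.0 kcal/mol; the calculation in the conductor-like model of toluene gives 4.3 kcal/mol, a distance of 0.7 kcal/mol, outside the margin; had nothing been added, 0.9 kcal/mol would lie between the two.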